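Question: how does the azide `[N-:1]=[N+:2]=[N:8]c1ccc(F)cc1` add to the alkene `[CH2:7]=[CH:3]COC`, what does the transition state look like, and how high is the barrier?

The forecaster thought at once of a cycloaddition in which the three nitrogen atoms of the azide span the double bond of the allyl ether. It mistook the terminal nitrogen for the more nucleophilic end, which in an azide is the substituted nitrogen, and it reasoned that the unsubstituted alkene carbon should be the more open and more electrophilic end of the alkene. The bond between the terminal nitrogen and that carbon was therefore expected to be the shorter one at the saddle point. The bond from the aryl-bearing nitrogen to the substituted carbon was expected to be the longer one, and the forecaster argued that the methoxymethyl group would push that distance out further. For the barrier the forecaster reasoned that the azide would have to bend and that the alkene would give up its pi bond with a poor orbital match in return. It expected both new bonds to stand well above their final lengths at the saddle point, and it expected the ring closure to release much energy. The forecaster concluded that the transition state would come on the reactant side of midway.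

Now the structures as drawn. To fix the names, partner A is `[N-:1]=[N+:2]=[N:8]c1ccc(F)cc1`, which bears N1, N2 and N8, and partner B is `[CH2:7]=[CH:3]COC`, which bears C3 and C7. N8 carries the fluorophenyl ring and C3 carries the methoxymethyl group. N8-C3 forms and N1-C7 forms, so a ring of five atoms closes, made of N1, N2, N8, C3 and C7. C3-C7 drops to a single bond, and so does N2-N8.

The geometry of the saddle point comes next. The optimised structure has N8-C3 measuring 2.19 Å at the transition state. On that distance, the forecast of 2.35 Å for N8-C3 came out 0.16 Å too long. The other new contact appears as N1-C7 measuring 2.08 Å. The forecast of 2.15 Å for N1-C7 came out 0.07 Å too long, which counts as a hit. At the end of the path the ring shows N8-C3 measuring 1.47 Å at the product end of the path and N1-C7 measuring 1.48 Å.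

How far have the bonds come at that point? One convention is needed: by bond order is meant the Wiberg bond order in the IAO basis, by charge the IAO charge, at B3LYP-D3(BJ)/def2-SVP. In the calculation N8-C3 has covered 32% of the way to its product bond order at the transition state, and N1-C7 has covered 40% of the way to its product bond order. Within the alkene one finds C3-C7 with a bond order of 1.54. Over both new bonds, the two forming bonds have made 36% of their change in bond order on average. As to where the saddle point lies, the blind forecast that the transition state would be early holds: the saddle point is early.

What remains is the height of the climb. For the energies, barriers are counted from the complex of the two partners; unless something else is named they are given in electronic energy, in the gas phase, at ωB97X-D/def2-TZVP//B3LYP-D3(BJ)/def2-SVP. The computed path has a reaction energy in electronic energy between the minima at the two ends of the path at ωB97X-D/def2-TZVP//B3LYP-D3(BJ)/def2-SVP in the gas phase that comes to -24.4 kcal/mol. The answer to the last part of the question is a 24.3 kcal/mol barrier in electronic energy above the complex of the two partners at ωB97X-D/def2-TZVP//B3LYP-D3(BJ)/def2-SVP in the gas phase. Set against this number, the blind forecast of 20.0 kcal/mol for the barrier in electronic energy above the complex of the two partners at ωB97X-D/def2-TZVP//B3LYP-D3(BJ)/def2-SVP in the gas phase came out 4.3 kcal/mol too low.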